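The structures as drawn come first: `Fc1ccc(-c2ccc[n:7]c2)cc1.C[C:9](=[O:2])[O:5][OH:3]>>Fc1ccc(-c2ccc[n+:7]([O-:3])c2)cc1.C[C:9]([OH:2])=[O:5]`. N7 is a ring nitrogen with a hydrogen-bearing carbon on each side, and the fluorophenyl group stands on the ring carbon once removed from N7. O3 carries H3 and is joined to O5, which sits on C9; C9 also bears the double-bonded O2 and a methyl group. The step drawn here, read from left to right, is an oxidation of a pyridine at nitrogen to its N-oxide by a peracid. As drawn, two bonds form and two break: N7-O3 forms and H3-O2 forms, while O3-H3 breaks and O3-O5 breaks. C9-O2 drops to a single bond and O5-C9 rises to a double bond.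

The forecaster pictured one cyclic transfer of oxygen with the lone pair of N7 attacking O3. The forecaster judged the fluorophenyl group a spectator. It expected N7 to behave as an ordinary pyridine nitrogen. It reasoned that the move of H3 to O2 would let the acid depart neutral and keep the barrier down. It expected a real cost all the same from stretching the peroxide bond and moving the proton. The forecaster reasoned that a strong nitrogen-oxygen bond would replace a weak oxygen-oxygen bond. It expected the acid to gain a stronger oxygen-hydrogen bond and the whole step to run downhill.

The question of height now needs a convention: unless something else is named, barriers are counted from the separated molecules and given in electronic energy, in the gas phase, at ωB97M-V/def2-TZVP//B3LYP-D3(BJ)/def2-SVP. For the saddle point of this step, the calculation gives a barrier of 22.7 kcal/mol at ωB97M-V/def2-TZVP//B3LYP-D3(BJ)/def2-SVP in the gas phase, in electronic energy, above the separated molecules. The blind forecast of 14.0 kcal/mol for the barrier in electronic energy above the separated molecules at ωB97M-V/def2-TZVP//B3LYP-D3(BJ)/def2-SVP in the gas phase turned out 8.7 kcal/mol too low.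

Zero-point energy is the next term to include, and with it the step has a barrier of 22.6 kcal/mol at ωB97M-V/def2-TZVP//B3LYP-D3(BJ)/def2-SVP in the gas phase, in electronic energy with zero-point energy, above the separated molecules. The enthalpy of activation is the enthalpy difference between the saddle point and the starting molecules, which is the electronic difference corrected for zero-point energy, thermal energy and the pressure-volume term. The enthalpy entry is a barrier of 22.7 kcal/mol at ωB97M-V/def2-TZVP//B3LYP-D3(BJ)/def2-SVP in the gas phase, in enthalpy, above the separated molecules. Free energy comes next, with a barrier of 33.1 kcal/mol at ωB97M-V/def2-TZVP//B3LYP-D3(BJ)/def2-SVP in the gas phase, in free energy (harmonic, 1 atm), above the separated molecules. At B3LYP-D3(BJ)/def2-SVP in the gas phase, free energy (harmonic, 1 atm) in place of electronic energy raises the barrier, counted from the separated molecules, by 10.4 kcal/mol. With the low modes treated after Grimme, the figure is a barrier of 35.1 kcal/mol at ωB97M-V/def2-TZVP//B3LYP-D3(BJ)/def2-SVP in the gas phase, in free energy (low modes after Grimme, 1 atm), above the separated molecules. The standard state remains, and the harmonic treatment there has a barrier of 31.2 kcal/mol at ωB97M-V/def2-TZVP//B3LYP-D3(BJ)/def2-SVP in the gas phase, in free energy (harmonic, 1 M), above the separated molecules. Its counterpart with the low modes after Grimme is a barrier of 33.2 kcal/mol at ωB97M-V/def2-TZVP//B3LYP-D3(BJ)/def2-SVP in the gas phase, in free energy (low modes after Grimme, 1 M), above the separated molecules.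

The path ends with a -26.3 kcal/mol reaction energy at ωB97M-V/def2-TZVP//B3LYP-D3(BJ)/def2-SVP in the gas phase, in electronic energy, between the minima at the two ends of the path. The calculation also yields a -27.4 kcal/mol reaction energy at B3LYP-D3(BJ)/def2-SVP in the gas phase, in electronic energy, between the minima at the two ends of the path. It further yields a -21.7 kcal/mol reaction energy at ωB97M-V/def2-TZVP//B3LYP-D3(BJ)/def2-SVP in the gas phase, in electronic energy, between the separate, relaxed molecules of the two sides. The blind forecast of -41.0 kcal/mol for the reaction energy in electronic energy between the separate, relaxed molecules of the two sides at ωB97M-V/def2-TZVP//B3LYP-D3(BJ)/def2-SVP in the gas phase turned out 19.3 kcal/mol too low.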